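`CCC/[N:2]=[C:5](\C)[CH:7]=[C:3](C)[CH3:4]`

The bonds to make and break are H4-N2 and H4-C4, and this reaction places them: `CCC/[N:2]=[C:5](\C)[CH:7]=[C:3](C)[CH3:4]>>CCC[NH:2]/[C:5](C)=[CH:7]\[C:3](C)=[CH2:4]`. As drawn, from left to right, this step is a [1,5] sigmatropic shift of hydrogen from a methyl group, cis to the imine carbon and facing the lone pair of nitrogen, to the nitrogen of a 1-azadiene, giving a dienamine. The left side is one molecule, `CCC/[N:2]=[C:5](\C)[CH:7]=[C:3](C)[CH3:4]`, an open-chain azadiene: N2 is double-bonded to C5, C5 is joined to C7, and C7 is double-bonded to C3. The right side is also one molecule, `[CH2:4]=[C:3](C)/[CH:7]=[C:5](/C)[NH:2]CCC`, the dienamine, an isomer of the left side with the same atoms in a new arrangement of bonds. H4-N2 is the new bond on the product side, and H4-C4 is gone from it. As drawn, N2 goes from an imine nitrogen with two neighbours to an amine nitrogen with three, and C4 goes from a methyl carbon with three hydrogens to a methylene end with two. Along the chain the drawn bonds change type: C4-C3 rises to a double bond, C3-C7 drops to a single bond, C7-C5 rises to a double bond and C5-N2 drops to a single bond. Both molecules are neutral as drawn, with formal charges on neither side. N2 carries a propyl group, C5 carries a methyl group, and C3 carries a second methyl group next to C4. Both reaction energies are differences between the reactant and the product, each at its lowest located minimum, product side less reactant side; everything here is at B3LYP-D3(BJ)/def2-SVP in the gas phase, the geometries and harmonic frequencies too; in this class one molecule becomes another; 298.15 K, every species an ideal gas at 1 atm; the entropy term means minus the temperature times the entropy of the product side less that of the reactant side, so lost entropy shows as a plus. The correction of this step is +1.9 kcal/mol: its reaction energy is 2.0 kcal/mol in electronic energy and 3.9 kcal/mol in free energy. By itself the entropy term is +1.0 kcal/mol: no molecule is gained or lost, so almost none of the free motion becomes vibration, or vibration free motion; zero-point energy and thermal enthalpy make up the other +0.9 kcal/mol of the correction. Class aside, over 17,607 computed steps in which one molecule becomes another, none larger than 26 non-hydrogen atoms, the middle one of the corrections is +0.1 kcal/mol; four in five stay between -1.6 kcal/mol and +3.1 kcal/mol; for a step whose class is not counted, that gives the rule by the count of molecules: the electronic reaction energy as it stands, margin 3.0 kcal/mol. +1.1 kcal/mol is the median correction of 193 counted steps of this one class; four in five of them lie from +0.3 kcal/mol to +1.9 kcal/mol; this step lies at the upper end of that range. The class's own rule puts the reaction energy in free energy of a further step of the class at its electronic reaction energy plus 1.1 kcal/mol, margin 0.8 kcal/mol (how far that range reaches from its median: at least four in five of the counted steps stay within that margin); what the margin covers is the correction's spread, not the error of a reaction energy; 0.8 kcal/mol on a median correction of 1.1 kcal/mol: more than half: what the class adds for a further step is the direction of the correction more than a number. This step by the count of molecules: 2.0 kcal/mol unchanged, against 3.9 kcal/mol from the calculation, a gap of 1.9 kcal/mol, inside the count's margin of 3.0 kcal/mol. Worked with the class's median, 2.0 kcal/mol plus 1.1 kcal/mol comes to 3.1 kcal/mol, which lies 0.8 kcal/mol from the computed 3.9 kcal/mol, inside the class's margin of 0.8 kcal/mol; the nearer estimate is the class's.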